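Four bonds change in `O=[N+]([O-])c1ccc([C@@H:3]2[CH2:9][CH:4]=[N:2]2)cc1>>O=[N+]([O-])c1ccc(/[CH:3]=[N:2]\[CH:4]=[CH2:9])cc1`: C9-C3 breaks, C9-C4 rises to a double bond, N2-C3 rises to a double bond, and C4-N2 drops to a single bond. As drawn, from left to right, this step is a four-electron ring opening of a 1-azetine. In the drawn reactant, C3, C9, C4 and N2 make up a four-membered ring, with the double bond between C4 and N2 and the nitro-bearing benzene ring on C3. With C9-C3 broken, the ring is open, and the product is a chain: the benzene ring on C3, then N2, then C4, and C9 as a methylene end. No atom pair that stands apart in the reactant becomes bonded; the drawn change is one bond lost and three bonds of changed order. How high does the saddle point between these two structures stand? Does the step release energy, and how much? And how far do these numbers differ from one level of theory to the next? The structures of the saddle point and of the minima on both sides were optimised at B3LYP-D3(BJ)/def2-SVP; every other level is a single point on those structures. Energies are given in electronic energy at B3LYP-D3(BJ)/def2-SVP in the gas phase, unless something else is named, and a barrier is counted from the reactant at its lowest located minimum. For the step, the calculation finds a barrier of 34.1 kcal/mol in electronic energy above the reactant at its lowest located minimum at B3LYP-D3(BJ)/def2-SVP in the gas phase. The step closes with a reaction energy in electronic energy between the separate, relaxed molecules of the two sides at B3LYP-D3(BJ)/def2-SVP in the gas phase that comes to -7.7 kcal/mol. The other levels come next, beginning with the two that differ from each other in basis set alone. The first of them yields a barrier of 35.1 kcal/mol in electronic energy above the reactant at its lowest located minimum at B3LYP/6-31G(d)//B3LYP-D3(BJ)/def2-SVP in the gas phase. It also returns a reaction energy in electronic energy between the separate, relaxed molecules of the two sides at B3LYP/6-31G(d)//B3LYP-D3(BJ)/def2-SVP in the gas phase that comes to -7.0 kcal/mol. The second yields a barrier of 34.8 kcal/mol in electronic energy above the reactant at its lowest located minimum at B3LYP/def2-SVP//B3LYP-D3(BJ)/def2-SVP in the gas phase. Beside that barrier stands a reaction energy in electronic energy between the separate, relaxed molecules of the two sides at B3LYP/def2-SVP//B3LYP-D3(BJ)/def2-SVP in the gas phase that comes to -7.8 kcal/mol. Set against B3LYP-D3(BJ)/def2-SVP, B3LYP/def2-SVP//B3LYP-D3(BJ)/def2-SVP moves the barrier, counted from the reactant at its lowest located minimum, by 0.7 kcal/mol, which counts as about the same, both in electronic energy in the gas phase. The last level brings in a different functional and a different basis set. It yields a barrier of 38.5 kcal/mol in electronic energy above the reactant at its lowest located minimum at M06-2X/6-311+G(d,p)//B3LYP-D3(BJ)/def2-SVP in the gas phase. Its partner for the two ends of the step is a reaction energy in electronic energy between the separate, relaxed molecules of the two sides at M06-2X/6-311+G(d,p)//B3LYP-D3(BJ)/def2-SVP in the gas phase that comes to -3.1 kcal/mol. Set against B3LYP-D3(BJ)/def2-SVP, M06-2X/6-311+G(d,p)//B3LYP-D3(BJ)/def2-SVP raises the barrier, counted from the reactant at its lowest located minimum, by 4.5 kcal/mol, both in electronic energy in the gas phase.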